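`[CH:1]#[N+:8][S-:9].COC(=O)O[CH:2]=[C:5](C)C>>COC(=O)O[C@@H:2]1[CH:1]=[N:8][S:9][C:5]1(C)C`

`FC(F)[C:1]#[N+:8][S-:9].COC(=O)O[CH:2]=[C:5](C)C>>COC(=O)O[C@@H:2]1[C:1](C(F)F)=[N:8][S:9][C:5]1(C)C`

Taken from left to right as drawn, the one reaction is a 1,3-dipolar cycloaddition of a nitrile sulfide to an alkene and so is the other.

Both the hydrogen member and the difluoromethyl member use the same alkene on the left-hand side: C2 carries the methyl carbonate group through oxygen, C5 carries two methyl groups, and C2-C5 is drawn as a double bond. Its partner in each case is a nitrile sulfide, an open chain of three atoms, C1, N8 and S9, with a triple bond from C1 to N8, a formal plus charge on N8 and a formal minus charge on S9. On the right-hand side of each reaction stands one molecule, a five-membered ring of C2, C1, N8, S9 and C5, with no formal charges. The bond changes are the same in both members. C1-C2 forms, and S9-C5 forms. C2-C5 drops to a single bond. C1-N8, triple on the left, is drawn double on the right. No pair of atoms bonded on the left-hand side stands unbonded on the right-hand side. The two members differ in one group, and it sits on C1. In the hydrogen member, C1 carries a hydrogen atom; in the difluoromethyl member it carries a difluoromethyl group, whose carbon holds two fluorine atoms. C1 is an atom whose bonds change, so the group sits directly on a reacting atom on both sides: on the left at the carbon end of the chain, on the right on the ring carbon between C2 and N8.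

Reactants and products keep the structures optimised at B3LYP-D3(BJ)/def2-SVP, at whichever level their energy is computed; either member's reaction energy is a difference between the separate, relaxed molecules of the two sides: right-hand side less left-hand side; neither the kind of energy nor the medium changes: each number is an electronic reaction energy in the gas phase; lower means further towards the negative; at 1.0 kcal/mol or less apart, two reaction energies are too close to call. At M06-2X/def2-TZVP, -45.0 kcal/mol is computed as the reaction energy of the hydrogen member, -51.6 kcal/mol as that of the difluoromethyl member; the difference comes to 6.6 kcal/mol, and the lower value belongs to the difluoromethyl member. The hydrogen member has a reaction energy of -50.8 kcal/mol at ωB97M-V/def2-TZVP, the difluoromethyl member one of -58.4 kcal/mol: a difference of 7.6 kcal/mol, and the difluoromethyl member lies lower. Subtracting the hydrogen member's reaction energy from the difluoromethyl member's gives the energy of a formal exchange: the difluoromethyl member's reaction forwards, the hydrogen member's backwards. On going from M06-2X/def2-TZVP to ωB97M-V/def2-TZVP the reaction energy of the hydrogen member shifts by -5.8 kcal/mol, the one of the difluoromethyl member by -6.8 kcal/mol; the difference reads -6.6 kcal/mol at M06-2X/def2-TZVP and -7.6 kcal/mol at ωB97M-V/def2-TZVP and so changes by 1.0 kcal/mol. In this class, where 1,131 pairs of 621 reactions are counted, one reaction energy shifts by 6.0 kcal/mol and a pair's difference by 0.4 kcal/mol (median sizes); in eight pairs out of ten the difference changes by 0.8 kcal/mol at most; ranking is possible at M06-2X/def2-TZVP for 890 pairs: at ωB97M-V/def2-TZVP the ranking comes out the same in 823, opposite in none, too close to call in 67; this pair was itself counted. Looking ahead to the next pair of this class, carry the difference at M06-2X/def2-TZVP over unchanged; eight times out of ten the difference at ωB97M-V/def2-TZVP lies within 0.8 kcal/mol of that; the lower member stays the lower in 823 of 890 pairs that can be ranked; for a single reaction energy the median shift is 6.0 kcal/mol, two times the difference's 0.4 kcal/mol or more; what is measured is the change of level, not the error of either level. This pair's own difference changes by 1.0 kcal/mol between the two settings, outside the rule's 0.8 kcal/mol; the ranking is the same both times: the difluoromethyl member lies lower at M06-2X/def2-TZVP and at ωB97M-V/def2-TZVP.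

How often such an estimate holds was counted on some computed cases of the class; for further cases it may hold less often.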